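Exam question: in `[NH2+]=[C-:4][N:1]=[O:5].N[CH:3]=O>>N/[C:4](=[N:1]/[OH:5])[C:3](N)=O`, is it the nitrogen atom of the nitroso group whose charge turns furthest to the negative side on the way to the transition state?

Model answer. One reactant, `[NH2+]=[C-:4][N:1]=[O:5]`, is drawn with an iminium nitrogen, a formally anionic carbon and a nitroso group on that carbon. The other, `N[CH:3]=O`, is formamide. In the product `N/[C:4](=[N:1]/[OH:5])[C:3](N)=O` an oxime carbon bears the amide group. C3-C4 forms, O5-H3 forms and C3-H3 breaks, and the reacting atoms form a ring of five atoms at the transition state. For the formamide and the nitroso compound, the reactant end of the path is one complex in which the two partners lie side by side.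

Atom by atom, the IAO charge, at B3LYP-D3(BJ)/def2-SVP, in e at the reactant end of the path, then at the transition state, then at the product end: C4 0.08, 0.13, 0.19; C3 0.32, 0.26, 0.40; H3 0.10, 0.17, 0.38; O5 -0.42, -0.34, -0.43; N1 0.22, 0.07, -0.21.

N1 is the nitrogen atom of the nitroso group, placed between the anionic carbon and the oxygen atom, and on the way to the transition state N1 has become more negative by 0.15 e: the largest such shift among the named atoms. Of the whole shift in charge on the named atoms the larger part lies after the transition state. With formamide counted as one partner and the nitroso compound as the other, neither partner's net charge reaches 0.05 e at the transition state.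

The Wiberg bond orders (IAO basis, at B3LYP-D3(BJ)/def2-SVP) of the bonds that change, again at the reactant end of the path, the transition state and the product end: C3-C4 0.01, 0.33, 0.93; O5-H3 0.00, 0.35, 0.85; C3-H3 0.89, 0.53, 0.00; C4-N1 2.22, 1.93, 1.68; O5-N1 1.39, 1.28, 1.00; as drawn, the bond between C4 and the iminium nitrogen also changes, from double to single.

H3 is the formyl hydrogen atom of formamide, bonded to the carbonyl carbon in the reactant and to the oxime oxygen in the product. In the mode that belongs to the single imaginary frequency of 1153i cm-1 at the transition state, O5-H3 and C3-H3 have the largest shares of the stretching of the three forming and breaking bonds: 50% and 48%. Added up over the changing bonds that end at one atom, the Wiberg orders at the reactant end of the path, at the transition state and at the product end come to: N1 (C4-N1 and O5-N1): 3.61, 3.21, 2.68, at the transition state neither lowest nor highest by as much as 0.10.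

For the passage of the formyl hydrogen atom to the nitroso oxygen atom within the five-atom ring, the calculation gives a barrier in electronic energy above the separated molecules at ωB97M-V/def2-TZVP//B3LYP-D3(BJ)/def2-SVP in the gas phase that comes to 24.5 kcal/mol.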